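What does one see first in `[H]/N=C(\N)[C:1](=O)[CH3:4].N[C:9]#[N:2]>>[H]/N=C(\N)[C:1](=O)/[N:2]=[C:9](/N)[CH3:4]`? The forecaster thought of a methyl group that must change hands inside a tight ring of reacting atoms. As drawn, the ketone `[H]/N=C(\N)[C:1]([CH3:4])=O` carries the methyl carbon C4 on its carbonyl carbon C1, and the partner `[N:2]#[C:9]N` offers a nitrile carbon C9 and a nitrile nitrogen N2. In the product `[H]/N=C(\N)[C:1](=O)/[N:2]=[C:9](\[CH3:4])N` the C1-N2 bond is new, the C4-C9 bond is new, and the C4-C1 bond is lost. The reacting atoms are four, and they make a ring of four atoms at the transition state.

What has to be known before a barrier can be named? The forecaster reasoned that N2 would act as a nucleophile helped by the amino group on C9, and that C1 would be the electrophilic site. It reasoned that the approach of N2 to C1 should therefore be advanced at the saddle point, with a contact expected to be close to a stretched bond. The forecaster judged the methyl group a poor migrating group, since it thought that the saturated carbon has neither a lone pair nor a pi system to support a bridging position. The methyl carbon was expected to sit roughly evenly between the two carbons that exchange it, so that its distance to C9 should be that of a stretched partial bond. The forecaster argued that the neighbouring amidine and amino groups could take up some developing charge, but that they would leave the cost of the bridging methyl in place. From this a high barrier was expected. With the nitrogen attack advanced and the methyl transfer thought to be in the middle, the forecaster concluded that the transition state should be called central.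

The saddle point and the energies are the RGD1 data set's: electronic energies at B3LYP-D3/TZVP in the gas phase, each side as the set optimised it, each molecule on its own. The set assigned the saddle point to this reaction with a trained classifier and reports no path followed from it at a DFT level. Bond orders (Wiberg, IAO basis) and IAO charges are ours, at B3LYP-D3(BJ)/def2-SVP on the set's geometries.

How close is the nitrogen to the carbonyl carbon? The optimised saddle point has C1-N2 measuring 1.59 Å at the transition state. On that contact: the forecast of 1.65 Å for C1-N2 is 0.06 Å longer than the calculated value and counts as a hit. Where, then, does the methyl carbon stand with respect to its new partner? The same structure shows C4-C9 measuring 2.21 Å. The forecast of 2.15 Å for C4-C9 is 0.06 Å shorter than the calculated value and counts as a hit. The bond that the methyl group gives up completes the geometry of the ring, with C4-C1 measuring 2.00 Å.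

Lengths alone do not say how much bonding there is, and the bond orders have to be asked. The analysis assigns a bond order of 0.70 for C1-N2 and a bond order of 0.46 for C4-C1. For the new carbon-carbon contact, the bond order of C4-C9 at the transition state, 0.25, is smaller than that of C1-N2, 0.70. The nitrile bond itself is counted with a bond order of 2.14 for C9-N2 at the transition state.

How far has each bond come, taken as a share of its own change? For the two bonds at C1, C1-N2 has made 56% of its change in bond order, and C4-C1 has made 54% of its change in bond order. For the methyl carbon and C9, C4-C9 has made 25% of its change in bond order. Set side by side, C1-N2 is further along than C4-C9 at the transition state, and at the transition state, C4-C9 is less advanced than C4-C1. As a single measure of evenness the analysis yields a synchronicity of 0.78 at the transition state. What does that make of the saddle point as a whole? Here on average the three forming and breaking bonds stand at 45% of their change in bond order at the transition state. As to its place between the two sides, the blind forecast that the transition state would be central holds: the saddle point is central.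

What remains is the energy, and the two sides come before the climb. Between reactants and product the data set has a -26.4 kcal/mol reaction energy. For the way back it has a 101.1 kcal/mol reverse barrier above the product. How high is the forward climb? The calculation gives a 74.7 kcal/mol barrier above the separate reactants. Against this number, the blind forecast of 48.0 kcal/mol for the barrier lies 26.7 kcal/mol under the calculated value.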